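`C[C:3](C)=[N+:9]=[N-:6].CCC/[CH:1]=[CH:8]/C`

Start with the ring of five atoms in which the bonds change: C3, N9, N6, C1 and C8. One partner brings three of these atoms and the other brings two, as you can see in the reaction as drawn: `C[C:3](C)=[N+:9]=[N-:6].CCC/[CH:1]=[CH:8]/C>>CCC[C@H:1]1[N:6]=[N:9][C:3](C)(C)[C@@H:8]1C`. As drawn, from left to right, this step is a 1,3-dipolar cycloaddition of a diazo compound to an alkene.

Take the left partner. C3 carries two methyl groups and a double bond to N9. N9 carries the formal positive charge and a double bond to N6. N6 is the terminal atom and carries the formal negative charge. Now take the right partner. C1 and C8 share the double bond, C1 carries a propyl group, C8 carries a methyl group, and the two groups are drawn trans.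

To reach the drawn product, two bonds form, C3-C8 and N6-C1, and with them the ring closes. C8-C1 drops to a single bond, and so does C3-N9. Read the product ring round and you pass C3, N9, N6, C1, C8 and come back to C3. The product carries no formal charges. Three matters stay open for now: where the transition state lies, how high it stands, and how far the forming bonds have come there.

A word on the numbers to come. Unless something else is named, an energy here is an electronic energy at B3LYP-D3(BJ)/def2-SVP in the gas phase and a barrier is counted from the complex of the two partners. Bond orders are Wiberg bond orders in the IAO basis.

Now walk the path from the reactant end. Keep your eye on C3-C8 and N6-C1: once 1% of the stretch of the path in which the bonds change lies behind, the electronic energy at B3LYP-D3(BJ)/def2-SVP in the gas phase has come to 8.2 kcal/mol above the complex of the two partners; C3-C8 measures 2.72 Å (bond order 0.05), N6-C1 measures 2.60 Å (0.06).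

Where does the transition state lie? The transition state comes at 38% of the stretch of the path in which the bonds change. How high is it? The calculation gives a barrier that comes to 16.6 kcal/mol above the complex of the two partners, in electronic energy at B3LYP-D3(BJ)/def2-SVP in the gas phase. Beside it stands a barrier that comes to 18.6 kcal/mol above the complex of the two partners, in electronic energy at ωB97M-V/def2-TZVP//B3LYP-D3(BJ)/def2-SVP in the gas phase. How far have the two forming bonds come at that saddle point? The two forming bonds have made 32% of their change in bond order at the transition state, on average: by that measure (under 40% early, over 60% late) it is early; where it lies on the way, in per cent of the stretch, is another measure. The path runs in one stage.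

Now return to C3-C8 and N6-C1: once 99% of the stretch of the path in which the bonds change lies behind, the electronic energy at B3LYP-D3(BJ)/def2-SVP in the gas phase has come to 21.0 kcal/mol below the complex of the two partners; C3-C8 measures 1.65 Å (bond order 0.93), N6-C1 measures 1.63 Å (0.90). How much remains? From the point at 99% of that stretch the energy has 9.2 kcal/mol yet to fall to the minimum at the product end of the path. The calculation arrives at a reaction energy of -30.2 kcal/mol between the minima at the two ends of the path, in electronic energy at B3LYP-D3(BJ)/def2-SVP in the gas phase. This step's reaction energy is better taken from ωB97M-V/def2-TZVP, which on the same geometries gives -38.9 kcal/mol.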